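Start with what the drawing alone can vouch for. One member of this pair is `C/[CH:4]=[CH:1]/[CH2:2][O:8]/[CH:6]=[CH:3]/c1ccc(C(F)(F)F)cc1>>C[C@H:4]([CH:1]=[CH2:2])[C@@H:3](c1ccc(C(F)(F)F)cc1)[CH:6]=[O:8]`. The other is `C/[CH:4]=[CH:1]/[CH2:2][O:8]/[CH:6]=[CH:3]/C1CC1>>C[C@H:4]([CH:1]=[CH2:2])[C@@H:3](C1CC1)[CH:6]=[O:8]`. In the first the group on C3 is 4-(trifluoromethyl)phenyl, and in the second it is cyclopropyl. C3 gains a bond: the varied group sits directly on a reacting atom. C3 is bonded to C6, which carries O8, and C4, the partner of C3 in the new bond, carries a methyl group in both molecules. C3-C4 forms and O8-C2 breaks.

What could be said of the varied group before any calculation? The forecaster reasoned from the structures alone. It reasoned that the breaking carbon-oxygen bond would polarise the ring and would leave C3 with a share of negative charge and of radical character. The forecaster thought an aryl ring on C3 would spread both, and it expected the para trifluoromethyl group to strengthen that effect. The forecaster thought a cyclopropyl group would help a little with radical character and would accept no negative charge. The forecaster concluded that the 4-(trifluoromethyl)phenyl member would have the lower barrier. It also judged that the gap could be given as a figure.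

The setting, unless another is named: electronic energy, ωB97M-V/def2-TZVP//B3LYP-D3(BJ)/def2-SVP, the gas phase, with a barrier measured from the reactant at its lowest located minimum. The members are compared by their boat transition states, and the chair ones are left out. For the order of the pair, the blind forecast that the 4-(trifluoromethyl)phenyl member would have the lower barrier holds: the barrier in electronic energy above the reactant at its lowest located minimum at ωB97M-V/def2-TZVP//B3LYP-D3(BJ)/def2-SVP in the gas phase for the 4-(trifluoromethyl)phenyl member, 34.0 kcal/mol, is lower than that for the cyclopropyl member, 35.6 kcal/mol. In the calculation, the barrier in electronic energy above the reactant at its lowest located minimum at ωB97M-V/def2-TZVP//B3LYP-D3(BJ)/def2-SVP in the gas phase of the 4-(trifluoromethyl)phenyl member lies 1.6 kcal/mol below that of the cyclopropyl member. As for the size of that gap, the blind forecast of 2.0 kcal/mol for the gap by which the 4-(trifluoromethyl)phenyl member would lie below the other, both barriers taken in electronic energy above the reactant at its lowest located minimum at ωB97M-V/def2-TZVP//B3LYP-D3(BJ)/def2-SVP in the gas phase, came out 0.4 kcal/mol too large, which counts as a hit.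

A barrier alone says nothing about the saddle point, so what has to be known next is how each bond stands there. Bond orders are Wiberg bond orders in the IAO basis and charges are IAO charges, at B3LYP-D3(BJ)/def2-SVP. The varied group sits on C3. The bond to ask about is C3-C4. How does it stand against O8-C2 in each member? At the transition state of the 4-(trifluoromethyl)phenyl member, C3-C4 is less advanced than O8-C2, and at the transition state of the cyclopropyl member, O8-C2 is further along than C3-C4. Where on the path do the two saddle points lie? The transition state is central in both members. Several further quantities can be set side by side: the two members are about the same in the mean share of their change in bond order that the two forming and breaking bonds have made, the charge on O8, the charge on C2 and the synchronicity, all at the transition state.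

What, then, differs? Look at the atom that bears the group. The charge on C3 at the transition state of the cyclopropyl member, -0.18 e, is more positive than that at the transition state of the 4-(trifluoromethyl)phenyl member, -0.21 e. At the other end of the new bond, C4 has a charge of -0.04 e on C4 at the transition state of the 4-(trifluoromethyl)phenyl member, beside a charge of -0.06 e on C4 at the transition state of the cyclopropyl member.

Where does each step end? The reaction energy in electronic energy between the reactant and the product, each at its lowest located minimum at ωB97M-V/def2-TZVP//B3LYP-D3(BJ)/def2-SVP in the gas phase for the 4-(trifluoromethyl)phenyl member, -13.1 kcal/mol, is higher than that for the cyclopropyl member, -15.7 kcal/mol.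

One doubt remains: what do the two barriers look like at the level used for the geometries? The barrier in electronic energy above the reactant at its lowest located minimum at B3LYP-D3(BJ)/def2-SVP in the gas phase for the 4-(trifluoromethyl)phenyl member, 27.1 kcal/mol, is lower than that for the cyclopropyl member, 28.6 kcal/mol.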